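`CC(=O)c1ccc(/[CH:5]=[CH:2]/[O:3][CH2:6][CH:9]=[CH2:1])cc1`

Let us begin at the board with what the structures show. C5 carries a benzene ring, and an acetyl group stands para to C5 on that ring. C5 is double-bonded to C2, which bears O3. O3 is joined to the methylene carbon C6, C6 is joined to C9, and C9 is double-bonded to the terminal methylene carbon C1.

Here is the step as drawn: `CC(=O)c1ccc(/[CH:5]=[CH:2]/[O:3][CH2:6][CH:9]=[CH2:1])cc1>>CC(=O)c1ccc([C@H:5]([CH2:1][CH:9]=[CH2:6])[CH:2]=[O:3])cc1`

As drawn, from left to right, this step is a Claisen-type [3,3]-sigmatropic rearrangement of an allyl vinyl or allyl aryl ether, sulfide or amine.

Reading across the arrow, C5-C1 forms and O3-C6 breaks in the same step. C5-C2 drops to a single bond, C9-C1 drops to a single bond, C2-O3 rises to a double bond, and C6-C9 rises to a double bond. C2 ends up as an aldehyde carbon.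

What might the ring on C5 do to the climb? The forecaster reasoned that the conjugation of the ring with C5-C2 would be lost once C5 was saturated. It reasoned that this loss should raise the barrier above that of an unsubstituted allyl vinyl ether. The forecaster also thought that the acetyl group might stabilize partial negative character on C5. It concluded that the barrier should still stand above that of the parent.

For the overall step, the forecaster reasoned that trading a carbon-oxygen single bond and a carbon-carbon double bond for a carbon-carbon single bond and a carbonyl double bond should release energy. It expected the lost conjugation to trim that gain.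

At the saddle point in the calculation, C5, C2, O3, C6, C9 and C1 form a ring of six atoms in a chair. How high does that saddle point lie? We fix our terms here: unless something else is named, an energy here is an electronic energy at ωB97M-V/def2-TZVP on geometries from B3LYP-D3(BJ)/def2-SVP in the gas phase, and a barrier is counted from the reactant at its lowest located minimum.

For this saddle point the calculation finds a 31.8 kcal/mol barrier in electronic energy above the reactant at its lowest located minimum at ωB97M-V/def2-TZVP//B3LYP-D3(BJ)/def2-SVP in the gas phase.

The blind forecast of 28.0 kcal/mol for the barrier in electronic energy above the reactant at its lowest located minimum at ωB97M-V/def2-TZVP//B3LYP-D3(BJ)/def2-SVP in the gas phase came out 3.8 kcal/mol too low.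

Now we walk through the kinds of energy. Zero-point energy comes in next, and we arrive at a 30.3 kcal/mol barrier in electronic energy with zero-point energy above the reactant at its lowest located minimum at ωB97M-V/def2-TZVP//B3LYP-D3(BJ)/def2-SVP in the gas phase. On to enthalpy, where we find a 29.8 kcal/mol barrier in enthalpy above the reactant at its lowest located minimum at ωB97M-V/def2-TZVP//B3LYP-D3(BJ)/def2-SVP in the gas phase. Free energy brings us to a 31.8 kcal/mol barrier in free energy (harmonic, 1 atm) above the reactant at its lowest located minimum at ωB97M-V/def2-TZVP//B3LYP-D3(BJ)/def2-SVP in the gas phase. Another treatment of the low modes gives a 31.2 kcal/mol barrier in free energy (low modes after Grimme, 1 atm) above the reactant at its lowest located minimum at ωB97M-V/def2-TZVP//B3LYP-D3(BJ)/def2-SVP in the gas phase.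

A standard state says at what pressure or concentration each species is counted when its free energy is quoted; for a dissolved species it is a fixed concentration.

Changing the standard state, we reach a 31.8 kcal/mol barrier in free energy (harmonic, 1 M) above the reactant at its lowest located minimum at ωB97M-V/def2-TZVP//B3LYP-D3(BJ)/def2-SVP in the gas phase. Its counterpart for the low modes is a 31.2 kcal/mol barrier in free energy (low modes after Grimme, 1 M) above the reactant at its lowest located minimum at ωB97M-V/def2-TZVP//B3LYP-D3(BJ)/def2-SVP in the gas phase.

Now to where the step leads. The calculation reports a reaction energy in electronic energy between the minima at the two ends of the path at B3LYP-D3(BJ)/def2-SVP in the gas phase that comes to -11.7 kcal/mol. It also has a reaction energy in electronic energy between the minima at the two ends of the path at ωB97M-V/def2-TZVP//B3LYP-D3(BJ)/def2-SVP in the gas phase that comes to -15.0 kcal/mol. We further note a reaction energy in electronic energy between the separate, relaxed molecules of the two sides at ωB97M-V/def2-TZVP//B3LYP-D3(BJ)/def2-SVP in the gas phase that comes to -15.5 kcal/mol.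

The blind forecast of -17.0 kcal/mol for the reaction energy in electronic energy between the separate, relaxed molecules of the two sides at ωB97M-V/def2-TZVP//B3LYP-D3(BJ)/def2-SVP in the gas phase came out 1.5 kcal/mol too low, which counts as a hit.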